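`c1ccc([C:9]2=[CH:10][C:5](=[O:8])[C:7](=[O:1])[O:4]2)c(C2OCCO2)c1>>c1ccc([C:9]([CH:10]=[C:5]=[O:8])=[O:4])c(C2OCCO2)c1.[C-:7]#[O+:1]`

`c1ccc([C:9]2=[CH:10][C:5](=[O:8])[C:7](=[O:1])[O:4]2)c(-c2ccncc2)c1>>c1ccc([C:9]([CH:10]=[C:5]=[O:8])=[O:4])c(-c2ccncc2)c1.[C-:7]#[O+:1]`

As drawn, from left to right, either reaction is a loss of carbon monoxide from a furan-2,3-dione to an alpha-oxoketene.

The two structures differ in one group on the benzene ring. The 1,3-dioxolan-2-yl member carries there a saturated five-membered ring with two oxygens and two methylene carbons, bonded through the carbon that stands between the oxygens. The 4-pyridyl member carries a pyridine ring, bonded through the carbon para to its nitrogen. Everything else is common to both members. Each reactant contains a five-membered ring of four carbons and one oxygen, with two adjacent carbonyl groups. In the labels of both reactions, this ring runs O4, C7, C5, C10, C9 and back to O4; C7 bears the carbonyl oxygen O1, C5 bears the carbonyl oxygen O8, and C9 bears the benzene ring. That benzene ring holds the changed group on the carbon next to the one bonded to C9. Neither group stands on a reacting atom or next to one: two benzene ring carbons lie between the group and C9. The same two bonds break in both reactions, O4-C7 and C7-C5, and no bond forms. C7 leaves with O1 as carbon monoxide, and C7-O1 rises to a triple bond. In the open chain that remains, O4-C9 rises to a double bond, C10-C9 drops to a single bond and C5-C10 rises to a double bond. O4 is now a ketone oxygen on C9, and C5 with O8 ends a ketene group. Each member's products are carbon monoxide and its alpha-oxoketene, with the changed group still on the benzene ring.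

No structure is optimised anew for the other kind of energy: geometries and harmonic frequencies are those of B3LYP-D3(BJ)/def2-SVP; a barrier means, for both members, the height above the reactant at its lowest located minimum; the level and the medium stay the same throughout: B3LYP-D3(BJ)/def2-SVP, in the gas phase; at 1.0 kcal/mol or less a gap counts as too close to call; the zero-point-corrected energy is the electronic energy plus the zero-point energy of the harmonic vibrations.

The 1,3-dioxolan-2-yl member's barrier stands at 29.9 kcal/mol and the 4-pyridyl member's at 28.7 kcal/mol in electronic energy: the two lie 1.2 kcal/mol apart, and the 4-pyridyl member has the lower barrier.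

For the 1,3-dioxolan-2-yl member the barrier in the zero-point-corrected energy is 26.9 kcal/mol, for the 4-pyridyl member it is 25.8 kcal/mol; the gap is 1.1 kcal/mol, and the lower barrier is the 4-pyridyl member's.

Going from electronic energy to the zero-point-corrected energy, the barrier of the 1,3-dioxolan-2-yl member moves by -3.0 kcal/mol, that of the 4-pyridyl member by -2.9 kcal/mol; with its sign, as the 4-pyridyl member's barrier less the 1,3-dioxolan-2-yl member's, the gap reads -1.2 kcal/mol and then -1.1 kcal/mol: a move of 0.1 kcal/mol.

Across 345 counted pairs of 238 reactions in this class, the same change of the kind of energy moves a barrier by 2.8 kcal/mol in the median and a pair's gap by 0.1 kcal/mol, sizes without sign; eight of ten gaps move by 0.2 kcal/mol or less; the order that is called in electronic energy, in 196 pairs, stands in the zero-point-corrected energy in 191, is turned round in none and is too close to call in 5; the count takes in this pair too.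

As for a further pair of this class, what the gap is in electronic energy serves as the estimate in the zero-point-corrected energy, and eight of ten stay within 0.2 kcal/mol of that; against a gap's 0.1 kcal/mol, a barrier's own median move is 2.8 kcal/mol: twice as much or more; what is counted is what the change of the kind of energy does to a pair's gap, not the error of the harmonic treatment.

This pair's gap moves by 0.1 kcal/mol, within the allowance of 0.2 kcal/mol; the pair's order holds: the 4-pyridyl member has the lower barrier in electronic energy and in the zero-point-corrected energy.

How often such an estimate holds was counted on some computed cases of the class; for further cases it may hold less often.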